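`C[C:10]([N+](=O)[O-])=[CH2:2].N#Cc1cccc([C:3](=[O:9])[O:5][OH:4])c1>>C[C@:10]1([N+](=O)[O-])[CH2:2][O:4]1.N#Cc1cccc([C:3]([OH:9])=[O:5])c1`

`C[C:10](C)=[CH2:2].N#Cc1cccc([C:3](=[O:9])[O:5][OH:4])c1>>C[C:10]1(C)[CH2:2][O:4]1.N#Cc1cccc([C:3]([OH:9])=[O:5])c1`

One class holds both reactions shown: taken from left to right as drawn, either one is an epoxidation of an alkene by a peracid (the Prilezhaev reaction).

In the nitro member and the methyl member alike, the same peracid stands on the left-hand side, a benzene ring with a cyano group and a peroxy acid group, and the matching carboxylic acid stands on the right-hand side. In the peracid, C3 carries O9 as its carbonyl oxygen and O5 as the link to O4, and O4 holds H4. Beside the peracid stands an alkene with a methylene end, C2, double-bonded to C10. Beside the carboxylic acid stands an epoxide, a three-membered ring of two carbons and one oxygen.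

The right-hand side has three bonds that the left-hand side lacks: C2-O4 and C10-O4, which close the ring, and H4-O9. Two bonds are gone: O4-O5 and O4-H4. C2-C10 drops to a single bond, O5-C3 rises to a double bond, and C3-O9 drops to a single bond.

One group is changed between the members, and it sits on C10. The nitro member has a nitro group there, and the methyl member has a methyl group. On the left-hand side this group stands on an alkene carbon, C10, an atom whose bonds change. On the right-hand side it stands on that same atom, now a ring carbon of the epoxide.

Neither the kind of energy nor the level changes: each number is an electronic reaction energy at B3LYP-D3(BJ)/def2-SVP; the structures of reactants and products were optimised once, in the gas phase, and both media use them; lower means further towards the negative; at 1.0 kcal/mol or less apart, two reaction energies are too close to call; one definition serves both members: right-hand side less left-hand side, taken between the separate, relaxed molecules of the two sides.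

In the gas phase the nitro member shows a reaction energy of -48.9 kcal/mol, the methyl member one of -50.8 kcal/mol; the methyl member's reaction energy is the lower of the two, by 1.9 kcal/mol.

In a conductor-like polarizable continuum model of acetonitrile, -51.3 kcal/mol is computed as the reaction energy of the nitro member, -53.8 kcal/mol as that of the methyl member: the methyl member is lower in reaction energy by 2.5 kcal/mol.

On paper, the methyl member's reaction forwards and the nitro member's backwards add up to an exchange, whose energy is the methyl member's reaction energy less the nitro member's.

Putting the conductor-like model of acetonitrile in place of the gas phase shifts the nitro member's reaction energy by -2.4 kcal/mol and the methyl member's by -3.0 kcal/mol: the difference goes from -1.9 kcal/mol to -2.5 kcal/mol, a change of 0.6 kcal/mol.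

The count for this class covers 570 pairs built from 412 reactions: by size, reaction energies shift by 2.7 kcal/mol in the median and differences change by 0.3 kcal/mol; eight in ten differences change by no more than 0.8 kcal/mol; a lower member is named in the gas phase in 314 pairs; in the conductor-like model of acetonitrile that member stays lower in 288, gives way in none, and the call is too close in 26; this pair is part of that count.

For a pair of the class that was not counted, the difference in the conductor-like model of acetonitrile can be put equal to the one in the gas phase, a rule that is off by 0.8 kcal/mol or less eight times out of ten; the ranking is kept in 288 of 314 ranked pairs; one reaction energy alone shifts by 2.7 kcal/mol in the median, at least double the 0.3 kcal/mol of a difference; agreement between the two settings is counted; the accuracy of the continuum model is a separate matter.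

In this pair the difference changes by 0.6 kcal/mol, within the rule's 0.8 kcal/mol; and the methyl member keeps the lower reaction energy from the gas phase to the conductor-like model of acetonitrile.

How often such an estimate holds was counted on some computed cases of the class; for further cases it may hold less often.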